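Start with what hangs on the reacting atoms in the drawn reaction, `CC(=O)[N-:3]/[N+:1](C)=[N:7]/C.C[C:8]#[C:5]C(F)(F)F>>CC(=O)[N:3]1[N:1](C)[N:7](C)[C:8](C)=[C:5]1C(F)(F)F`.

The step drawn here, read from left to right, is a 1,3-dipolar cycloaddition of an azimine to an alkyne.

The azimine is `C/[N:7]=[N+:1](\C)[N-:3]C(C)=O`, a chain of three nitrogens: N3, N1, N7. N3 is one end of the chain; it carries the formal minus charge and an acetyl group, so a carbonyl carbon is its neighbour outside the chain. N1 is the middle nitrogen, with the formal plus charge and a methyl group of its own. N7 is the other end, double-bonded to N1 and carrying one methyl group. Note for later: each of the three nitrogens has exactly one carbon substituent, and none has a hydrogen.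

The alkyne is `C[C:8]#[C:5]C(F)(F)F`, and it is internal: C8 bears a methyl group, C5 a trifluoromethyl group. So the two ends differ on both molecules: acetyl on one nitrogen end and methyl on the other, methyl on one alkyne carbon and trifluoromethyl on the other.

Now the bonds. Two bonds form: N7-C8 joins the methyl-bearing nitrogen end to the methyl-bearing alkyne carbon, and N3-C5 joins the acetyl-bearing nitrogen to the carbon with the trifluoromethyl group. N7-N1 drops to a single bond. C8-C5 drops to a double bond. The formal charges on N3 and N1 are gone from the drawing.

New in `CC(=O)[N:3]1[C:5](C(F)(F)F)=[C:8](C)[N:7](C)[N:1]1C` is a five-membered ring of N3, N1, N7, C8 and C5, with three nitrogens in a row and C8-C5 as its one double bond. The trifluoromethyl carbon C5 now sits right next to the acetyl-bearing N3, and the methyl-bearing C8 right next to the methyl-bearing N7.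

Geometries from B3LYP-D3(BJ)/def2-SVP; on them electronic energies in the gas phase, barriers from the separated molecules.

-1.0 kcal/mol: by so much this step's barrier moves from M06-2X/def2-TZVP, 15.5 kcal/mol, to ωB97M-V/def2-TZVP, 14.5 kcal/mol.

Over 255 steps of the class, computed alike, that change has a median of -0.9 kcal/mol; its middle eight tenths run from -1.7 kcal/mol to -0.2 kcal/mol: this step lies inside that span.

In eight of ten or more of these steps the class's median, added to the barrier at M06-2X/def2-TZVP, gave the barrier at ωB97M-V/def2-TZVP to within 0.8 kcal/mol: on a next step of the class computed alike allow for that much.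

Held against this step: the sum, 14.6 kcal/mol, lies 0.1 kcal/mol from the barrier at ωB97M-V/def2-TZVP, 14.5 kcal/mol: inside the allowance.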